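How high is the barrier of `c1(ccc(S(/C=C/c2cccn[c:7]2[Cl:4])(=O)=O)cc1)Cl.Fc1cc[c:5]([O-:2])cc1>>c1(/C=C/S(=O)(c2ccc(cc2)Cl)=O)[c:7](nccc1)[O:2][c:5]1ccc(cc1)F.[Cl-:4]`, and how long are C7-O2 and C7-Cl4 at the transition state?

The forecaster could see the structures, the bonds that change, the level and the medium, but it could see no number of the calculation. In the drawing, C7 is a ring carbon that carries Cl4 and stands next to the ring nitrogen. O2 is the negatively charged oxygen on C5 of the 4-fluorophenoxide. C7-O2 forms and C7-Cl4 breaks. The drawing shows an attack by an anion at an aromatic carbon that carries a halogen.

The forecaster reasoned that the ring nitrogen next to C7 could take up negative charge directly. It reasoned that the vinyl sulfone group would spread charge away from the ring as well. The forecaster pictured a transition state resembling a shallow addition adduct. The barrier should gain from the ion-dipole attraction between the partners, because part of that attraction would be given up at the transition state. The forecaster judged the 4-fluorophenoxide a modest nucleophile since its charge was delocalized. The forecaster argued that a bare anion in the gas phase would be very reactive. It reasoned that an electron-poor ring and a good leaving group would also pull the barrier down. The forecaster concluded on one figure from these opposing points. The forecaster expected O2 to be substantially bonded to C7 at the transition state, with C7-O2 clearly longer than the final ether bond. It reasoned that the strong acceptors would favour an adduct-like structure. The forecaster expected C7-Cl4 to be stretched but unbroken at the transition state, since chloride loss should follow the attack.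

The origin of energies and structures is OrbMol v2, which is a neural network potential. Gas-phase electronic energy is meant, counted from the complex of the two partners.

For the step as drawn, the calculation gives a barrier of 21.6 kcal/mol. The blind guess of 13.0 kcal/mol for the barrier proved 8.6 kcal/mol too low. Across the whole step there is a -14.8 kcal/mol reaction energy, from one end of the path to the other, with the products together as one complex. The start is one located arrangement of the partners, in one conformer, which need not be the lowest.

Now the bonds. GFN2-xTB gave both the charges and the Wiberg bond orders. The new carbon-oxygen bond comes first. In the product the computation gives a C7-O2 distance of 1.36 Å at the end of the path. The transition state shows C7-O2 at 1.84 Å in the transition structure. The forecast of 1.87 Å for C7-O2 ended up 0.03 Å too long. That structure carries C7-O2 with a bond order of 0.43, beside C5-O2 with a bond order of 1.22.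

Next comes the carbon-chlorine bond. The saddle point has C7-Cl4 with a bond order of 0.90. In the reactant the optimised structure has C7-Cl4 measuring 1.75 Å at the path's start. The transition state shows C7-Cl4 measuring 1.79 Å in the transition state. The guess of 2.08 Å for C7-Cl4 proved 0.29 Å too long. The potential was built to copy ωB97M-V with def2-TZVPD. The energy of the saddle point was lowered by three tenths of a kcal/mol, a shift fitted to DFT on steps of this kind.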